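On the reacting atoms of the bicyclic lactone `O=[C:7]1[O:4][C@H:1]2[CH:9]=[CH:2][C@@H:8]1C[C@@H]2C(=O)C(F)(F)F`, C7 bears the carbonyl oxygen of the lactone and sits between O4 and C8. O4 links C7 to the bridgehead C1, and C8 is the other bridgehead. C9 on C1 and C2 on C8 carry the ring double bond C2-C9. The trifluoroacetyl group stands on the ring carbon next to C1, and a methylene group joins that carbon to C8. The step as drawn is `O=C([C@H]1C[C@@H:8]2[C:7](=O)[O:4][C@H:1]1[CH:9]=[CH:2]2)C(F)(F)F>>O=[C:7]=[O:4].O=C([C@H]1C[CH:8]=[CH:2][CH:9]=[CH:1]1)C(F)(F)F`. The step drawn here, read from left to right, is a retro-Diels-Alder loss of carbon dioxide from the bicyclic adduct of a 2-pyrone and an alkene. Two bonds break, C8-C7 and C1-O4. C2-C9 drops to a single bond. C8-C2 rises to a double bond, C9-C1 rises to a double bond, and O4-C7 rises to a double bond.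

The forecaster reasoned that both bonds would go in a single event through one transition state with no intermediate. The forecaster argued that C1-O4 would be the weaker and more polar bond. The forecaster thought that stretching it would build carboxylate-like character on the departing fragment and allylic character at C1, and that both would be well accommodated. C8-C7 should be a stiffer bond to a carbonyl carbon and should lag behind. Hence the forecaster expected C1-O4 to change earlier along the path. The barrier should reflect the cost of breaking two single bonds in a neutral lactone. An exothermic but demanding step should place its transition state roughly midway.

What follows is electronic energy at B3LYP-D3(BJ)/def2-SVP in the gas phase, with each barrier counted from the minimum at the reactant end of the path, wherever nothing else is named. By bond order is meant the Wiberg bond order in the IAO basis. The atoms to watch are C8, C7, C1 and O4: once 2% of the stretch of the path in which the bonds change lies behind, the electronic energy at B3LYP-D3(BJ)/def2-SVP in the gas phase has come to 9.5 kcal/mol above the minimum at the reactant end of the path; C8-C7 measures 1.53 Å (bond order 0.92), C1-O4 measures 1.62 Å (0.82). Attention stays on C1-O4 and C8-C7, where once 50% of that stretch lies behind, the energy has come to 33.2 kcal/mol; C8-C7 measures 1.77 Å (bond order 0.61), C1-O4 measures 2.16 Å (0.29). The path goes on beyond the point at 50% of that stretch: the energy there is still 41.6 kcal/mol above the minimum at the product end of the path. The step has a reaction energy of -8.4 kcal/mol at B3LYP-D3(BJ)/def2-SVP in the gas phase, in electronic energy, between the minima at the two ends of the path.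

Where does the transition state lie? The transition state comes at 51% of the stretch of the path in which the bonds change. The blind forecast that the transition state would be central holds: the two breaking bonds have made 54% of their change in bond order at the transition state, on average: by that measure (under 40% early, over 60% late) it is central; where it lies on the way, in per cent of the stretch, is another measure.

Do the two breaking bonds change together or one after the other? The blind forecast that C1-O4 would change before C8-C7 along the path holds: along the path C8-C7 lags behind C1-O4. C1-O4 is half changed at 39% of the stretch of the path in which the bonds change, and C8-C7 is half changed at 59% of that stretch. The blind forecast that the path would run in one stage holds: along the path the bonds change in one stage.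

How high is the barrier? The calculation gives a barrier of 40.3 kcal/mol at ωB97M-V/def2-TZVP//B3LYP-D3(BJ)/def2-SVP in the gas phase, in electronic energy, above the minimum at the reactant end of the path. Beside it stands a barrier of 33.2 kcal/mol at B3LYP-D3(BJ)/def2-SVP in the gas phase, in electronic energy, above the minimum at the reactant end of the path. The blind forecast of 33.0 kcal/mol for the barrier in electronic energy above the minimum at the reactant end of the path at B3LYP-D3(BJ)/def2-SVP in the gas phase proved 0.2 kcal/mol too low, which counts as a hit.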